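I read the groups off the drawing: `N#CC/[CH:9]=[S+:7]/[O-:1].COC(=O)C[C:5]#[CH:8]>>COC(=O)C[C:5]1=[CH:8][C@@H:9](CC#N)[S:7][O:1]1`. C9 carries a hydrogen and a methylene bearing the cyano group, and it is double-bonded to S7. S7 holds the formal positive charge and O1 the formal negative one. In the alkyne, C8 carries a hydrogen. C5 carries a methylene that leads to the methyl ester. Two bonds form, C9-C8 and O1-C5. C9, S7 and O1 are linked already and C5 is joined to C8, so a ring of five atoms closes. C9-S7 drops to a single bond. C8-C5 is drawn triple on the left and double on the right.

The step drawn here, read from left to right, is a 1,3-dipolar cycloaddition of a sulfine (a thiocarbonyl oxide) to an alkyne. This sulfine has two forms, and this step starts from the one with the larger group on carbon across from the oxygen; its barrier and reaction energy count from that form alone.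

I have four questions now. How high is the saddle point? What becomes of that number when I change the kind of energy? What becomes of it when I keep the geometries and change the level of theory? Where does the step end?

I need a frame before any number. The setting, unless another is named: electronic energy, ωB97M-V/def2-TZVP//B3LYP-D3(BJ)/def2-SVP, the gas phase, with a barrier measured from the separated molecules. The step faces a 17.3 kcal/mol barrier at ωB97M-V/def2-TZVP//B3LYP-D3(BJ)/def2-SVP in the gas phase, in electronic energy, above the separated molecules.

That is the bare electronic energy, and I now go through the other kinds one at a time. With zero-point energy included, I get an 18.4 kcal/mol barrier at ωB97M-V/def2-TZVP//B3LYP-D3(BJ)/def2-SVP in the gas phase, in electronic energy with zero-point energy, above the separated molecules.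

The enthalpy of activation is the enthalpy difference between the saddle point and the separated molecules: electronic energy plus zero-point energy plus the thermal energy of motion plus the pressure-volume term. For this step the calculation has a 17.9 kcal/mol barrier at ωB97M-V/def2-TZVP//B3LYP-D3(BJ)/def2-SVP in the gas phase, in enthalpy, above the separated molecules.

On to free energy, in its harmonic form. Here I find a 31.2 kcal/mol barrier at ωB97M-V/def2-TZVP//B3LYP-D3(BJ)/def2-SVP in the gas phase, in free energy (harmonic, 1 atm), above the separated molecules.

Now I treat the low modes differently. That version has a 32.2 kcal/mol barrier at ωB97M-V/def2-TZVP//B3LYP-D3(BJ)/def2-SVP in the gas phase, in free energy (low modes after Grimme, 1 atm), above the separated molecules.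

The standard state is the last choice, and I change it for both treatments. The harmonic treatment comes to a 29.4 kcal/mol barrier at ωB97M-V/def2-TZVP//B3LYP-D3(BJ)/def2-SVP in the gas phase, in free energy (harmonic, 1 M), above the separated molecules. The Grimme treatment comes to a 30.3 kcal/mol barrier at ωB97M-V/def2-TZVP//B3LYP-D3(BJ)/def2-SVP in the gas phase, in free energy (low modes after Grimme, 1 M), above the separated molecules.

Now I return to electronic energy, hold the geometries and change the level. The barrier in electronic energy above the separated molecules in the gas phase, always with the saddle point and the minima on both sides as optimised at B3LYP-D3(BJ)/def2-SVP, comes to 6.7 kcal/mol at B3LYP-D3(BJ)/def2-SVP, 6.2 kcal/mol at B3LYP-D3(BJ)/6-31G(d), 17.6 kcal/mol at M06-2X/def2-TZVP, 12.3 kcal/mol at ωB97X-D/def2-SVP and 17.3 kcal/mol at ωB97M-V/def2-TZVP.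

I take each change against the geometry's own level. Keeping the functional, in electronic energy in the gas phase, the change from B3LYP-D3(BJ)/def2-SVP to B3LYP-D3(BJ)/6-31G(d)//B3LYP-D3(BJ)/def2-SVP moves the barrier, counted from the separated molecules, by 0.5 kcal/mol: the two values count as about the same. Next in line, in electronic energy in the gas phase, the change from B3LYP-D3(BJ)/def2-SVP to M06-2X/def2-TZVP//B3LYP-D3(BJ)/def2-SVP raises the barrier, counted from the separated molecules, by 10.9 kcal/mol. Last of the three, in electronic energy in the gas phase, the change from B3LYP-D3(BJ)/def2-SVP to ωB97X-D/def2-SVP//B3LYP-D3(BJ)/def2-SVP raises the barrier, counted from the separated molecules, by 5.6 kcal/mol.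

The path ends at the ring, `COC(=O)CC1=C[C@@H](CC#N)SO1`.

The geometry's level shows a -59.3 kcal/mol reaction energy at B3LYP-D3(BJ)/def2-SVP in the gas phase, in electronic energy, between the minima at the two ends of the path.

The step has a -50.7 kcal/mol reaction energy at ωB97M-V/def2-TZVP//B3LYP-D3(BJ)/def2-SVP in the gas phase, in electronic energy, between the minima at the two ends of the path.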